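Notes to self on the swap in `C[C:4](O)([CH3:9])[C@@H:2](C)[O:1]O>>C[C@@:4](O)([O:1]O)[CH:2](C)[CH3:9]`. Seeing the structures, the forecaster thought of two groups trading places across one carbon-carbon bond in a single event. What the drawing says is plain enough. In the reactant `C[C@@H:2]([O:1]O)[C:4](C)([CH3:9])O` the hydroperoxy oxygen O1 sits on C2, and the methyl carbon C9 sits on C4, which also carries a hydroxyl group and a further methyl group. In the product `C[CH:2]([CH3:9])[C@:4](C)(O)[O:1]O` the two have exchanged carbons. C2-O1 breaks and C4-C9 breaks. C4-O1 forms and C2-C9 forms. The reacting atoms make a ring of four atoms at the transition state.

Now the reasoning behind the guesses. The forecaster pictured both migrating groups bridging the C2 and C4 pair at once. It reasoned that two sigma bonds would have to be stretched while two others were being made. The forecaster judged the methyl group a poor bridging group, since it thought a methyl has neither a lone pair nor a pi system to support a three-centre arrangement. The oxygen was expected to bridge more comfortably by using a lone pair on both carbons. The hydroxyl group on C4 was expected to help as well, and the forecaster thought it would ease the arrival of O1 at that carbon. Even with that help, the forecaster concluded that the exchange would be costly. On the geometry, the forecaster reasoned that an exchange with both groups in flight should have a central transition state. It pictured O1 sitting about evenly over the two carbons, so that both of its contacts would be stretched to about the same length.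

Over to the calculation, geometry before anything else. The oxygen starts with a C2-O1 distance of 1.43 Å at the reactant end of the path. The optimised saddle point has a C2-O1 distance of 2.24 Å at the transition state. On this breaking contact: the forecast of 1.92 Å for C2-O1 is 0.32 Å shorter than the calculated value. The other contact of the oxygen is the one to C4, and here the saddle point shows a C4-O1 distance of 2.46 Å; the bond it is heading for has a C4-O1 distance of 1.45 Å at the product end of the path. The blind forecast of 1.90 Å for C4-O1 at the transition state is 0.56 Å shorter than the calculated value. For the methyl carbon I note a C2-C9 distance of 2.07 Å and a C4-C9 distance of 2.06 Å. The mode that carries the system over the top has a single imaginary frequency of 750i cm-1.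

How far has each bond come? A convention to write down once: charges are IAO charges and bond orders are Wiberg bond orders in the IAO basis, at B3LYP-D3(BJ)/def2-SVP. For the oxygen, C2-O1 has covered 80% of the way to its product bond order at the transition state, while C4-O1 has covered 3% of the way to its product bond order. For the methyl group, C4-C9 has covered 63% of the way to its product bond order, and C2-C9 has covered 41% of the way to its product bond order. As for the sequence, along the path C2-O1 changes before C4-O1. The charge on the travelling oxygen goes with this: the calculation finds -0.23 e on O1 at the reactant end of the path and -0.55 e on O1 at the transition state. Averaged over the set, the four forming and breaking bonds have made 47% of their change in bond order on average. Where the saddle point lies on the path: the blind forecast that the transition state would be central holds: the saddle point is central.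

Energies are what is left. Convention for these: barriers are counted from the minimum at the reactant end of the path; unless something else is named they are given in electronic energy, in the gas phase, at ωB97M-V/def2-TZVP//B3LYP-D3(BJ)/def2-SVP. The two ends of the path are separated by a -4.1 kcal/mol reaction energy in electronic energy between the minima at the two ends of the path at ωB97M-V/def2-TZVP//B3LYP-D3(BJ)/def2-SVP in the gas phase. Two other functionals as a check on the climb: I have an 80.6 kcal/mol barrier in electronic energy above the minimum at the reactant end of the path at B3LYP-D3(BJ)/def2-SVP in the gas phase. Next to it stands an 83.7 kcal/mol barrier in electronic energy above the minimum at the reactant end of the path at M06-2X/def2-TZVP//B3LYP-D3(BJ)/def2-SVP in the gas phase. The reference value is an 82.6 kcal/mol barrier in electronic energy above the minimum at the reactant end of the path at ωB97M-V/def2-TZVP//B3LYP-D3(BJ)/def2-SVP in the gas phase. For the height of the climb, the blind forecast of 50.0 kcal/mol for the barrier in electronic energy above the minimum at the reactant end of the path at ωB97M-V/def2-TZVP//B3LYP-D3(BJ)/def2-SVP in the gas phase lies 32.6 kcal/mol under the calculated value.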